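`CC1(C)C[C@H:6]2[CH:8]=[N:3][C@:7]1(C)[N:5]=[N:2]2>>CC1(C)C[CH:6]=[CH:8][N:3]=[C:7]1C.[N:2]#[N:5]`

`CC(=O)N[C@]1(C)C[C@H:6]2[CH:8]=[N:3][C@:7]1(C)[N:5]=[N:2]2>>CC(=O)N[C@]1(C)C[CH:6]=[CH:8][N:3]=[C:7]1C.[N:2]#[N:5]`

The two reactions shown share their class: either one, taken from left to right as drawn, is a retro-Diels-Alder loss of dinitrogen from the bridged adduct of an azine and an alkene or allene.

In the methyl member and the acetamido member alike, the left-hand side is a single bridged bicycle with C6 and C7 at the bridgeheads. Three two-atom bridges join these carbons: C8 and N3, joined by a double bond; N5 and N2, also joined by a double bond; and a saturated bridge made of a ring methylene on C6 and a quaternary carbon on C7. The right-hand side of each reaction holds two molecules: dinitrogen, made of N2 and N5, and a six-membered ring containing C6, C8, N3, C7 and the two carbons of the saturated bridge. The bonds C7-N5 and N2-C6 break, and N5-N2 rises to a triple bond. In the ring, C6-C8 and C7-N3 each rise to a double bond, while C8-N3 drops to a single bond.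

The one changed group stands on the quaternary carbon. In the methyl member, that carbon bears two methyl groups; in the acetamido member, an acetamido group, attached through its nitrogen, replaces one of them. On both sides, this carbon is bonded to C7, so the group sits next to an atom whose bonds change, and the ring methylene separates its carbon from C6.

What is compared throughout is the electronic reaction energy at B3LYP-D3(BJ)/def2-SVP; the structures of reactants and products were optimised once, in the gas phase, and both media use them; lower means further towards the negative; at 1.0 kcal/mol or less apart, two reaction energies are too close to call; a reaction energy is, for both members, the difference between the separate, relaxed molecules of the two sides, left-hand side subtracted from right-hand side.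

Taken in the gas phase, the reaction energy is -31.9 kcal/mol in the methyl member's case and -32.2 kcal/mol in the acetamido member's: a difference of 0.3 kcal/mol, too close to call.

For the reaction energy in a conductor-like polarizable continuum model of acetonitrile the calculation returns -29.6 kcal/mol for the methyl member and -32.1 kcal/mol for the acetamido member, so that the acetamido member lies 2.5 kcal/mol lower.

The difference, the acetamido member's reaction energy less the methyl member's, is itself a reaction energy: that of a formal exchange, the acetamido member's reaction run forwards and the methyl member's run backwards.

As the medium changes, the methyl member's reaction energy shifts by +2.3 kcal/mol, the acetamido member's by +0.1 kcal/mol: the difference goes from -0.3 kcal/mol to -2.5 kcal/mol, a change of 2.2 kcal/mol.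

For this class the count runs over 416 pairs, which draw on 385 reactions: this change of medium shifts a reaction energy by 2.4 kcal/mol and the difference within a pair by 0.3 kcal/mol, median sizes; in eight pairs out of ten the difference changes by at most 0.7 kcal/mol; ranking is possible in the gas phase for 191 pairs: in the conductor-like model of acetonitrile the ranking comes out the same in 157, opposite in none, too close to call in 34; this pair is one of the pairs counted for the class.

For one more pair from the class, carry the difference in the gas phase over unchanged; eight times out of ten the difference in the conductor-like model of acetonitrile lies within 0.7 kcal/mol of that; in 157 of the 191 ranked pairs the lower member stays the same; for a single reaction energy the median shift is 2.4 kcal/mol: at least twice a difference's 0.3 kcal/mol; the 0.7 kcal/mol reflects how the differences scatter, not how accurate the continuum model is.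

This pair: a change of 2.2 kcal/mol in the difference, outside the 0.7 kcal/mol that covers eight pairs in ten; no ranking can be given in the gas phase; in the conductor-like model of acetonitrile the acetamido member is the lower.

How often such an estimate holds was counted on some computed cases of the class; for further cases it may hold less often.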